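Question: what does a propanoyl group on each methyl carbon do to the barrier for closing a carbonyl oxide to its three-membered ring?

Read the structures first. In the hydrogen member, `C[C:8](C)=[O+:6][O-:5]`, the central carbon C8 carries two methyl groups and is double-bonded to O6, which carries the terminal oxygen O5. In the propanoyl member, `CCC(=O)C[C:8](CC(=O)CC)=[O+:6][O-:5]`, each of those methyl groups has one hydrogen replaced by a propanoyl group, and C8 carries two identical branches. The step is drawn as `C[C:8](C)=[O+:6][O-:5]>>C[C:8]1(C)[O:6][O:5]1` for the hydrogen member and `CCC(=O)C[C:8](CC(=O)CC)=[O+:6][O-:5]>>CCC(=O)C[C:8]1(CC(=O)CC)[O:6][O:5]1` for the propanoyl member. C8-O5 forms, and C8-O6 drops to a single bond. The change sits on the two carbons bonded to C8, next to the atom where the new bond closes; O5 and O6 carry no new group.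

From the structures one would expect the ketone groups to withdraw electron density from C8 through the methylene carbons. An electron-poor C8 should accept O5 more eagerly, and that should ease the closure. The forecaster thought that the larger branches and weak contacts of the ketone oxygens with the open oxide would work against this. The forecaster concluded that the withdrawal would outweigh both and that the propanoyl member would have the lower barrier; it also guessed a figure for the gap.

What follows is electronic energy at ωB97M-V/def2-TZVP on geometries from B3LYP-D3(BJ)/def2-SVP in the gas phase wherever nothing else is named, with each barrier counted from the reactant at its lowest located minimum. The blind forecast that the propanoyl member would have the lower barrier holds: the barrier in electronic energy above the reactant at its lowest located minimum at ωB97M-V/def2-TZVP//B3LYP-D3(BJ)/def2-SVP in the gas phase for the hydrogen member, 21.1 kcal/mol, is higher than that for the propanoyl member, 19.9 kcal/mol. As for the size, the blind forecast of 1.5 kcal/mol for the gap by which the propanoyl member would lie below the other, both barriers taken in electronic energy above the reactant at its lowest located minimum at ωB97M-V/def2-TZVP//B3LYP-D3(BJ)/def2-SVP in the gas phase, came out 0.3 kcal/mol too large, which counts as a hit. In the calculation, the barrier in electronic energy above the reactant at its lowest located minimum at ωB97M-V/def2-TZVP//B3LYP-D3(BJ)/def2-SVP in the gas phase of the propanoyl member lies 1.2 kcal/mol below that of the hydrogen member.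

Next come the transition states. The bond to ask about is C8-O5, which closes at the atom next to the change, and then the charges on C8 and O5. The bond orders are of Wiberg's kind, in the IAO basis and the charges are IAO charges, at B3LYP-D3(BJ)/def2-SVP. The two members are about the same in the share of its change in bond order that C8-O5 has made, the charge on C8 and the charge on O5, all at the transition state. For the position on the path, the transition state is early in both members.

The step ends at the ring, `CC1(C)OO1` for the hydrogen member and `CCC(=O)CC1(CC(=O)CC)OO1` for the propanoyl member. The reaction energy in electronic energy between the separate, relaxed molecules of the two sides at ωB97M-V/def2-TZVP//B3LYP-D3(BJ)/def2-SVP in the gas phase for the hydrogen member, -23.1 kcal/mol, is higher than that for the propanoyl member, -24.9 kcal/mol. For the level of the geometries, the barrier in electronic energy above the reactant at its lowest located minimum at B3LYP-D3(BJ)/def2-SVP in the gas phase for the propanoyl member, 22.6 kcal/mol, is lower than that for the hydrogen member, 23.7 kcal/mol.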